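At the reactant end of the path stands one molecule, `C[NH:9][CH2:6][N:5](O)[CH:3]=O`. Its methylene carbon C6 is bonded to two nitrogen atoms: the secondary amine nitrogen N9, which also carries a methyl group, and N5, which carries a hydroxyl group and the formyl carbon C3. The products are `O[N:5]=[CH2:6]` and `C[NH:9][CH:3]=O`. Reading one side against the other gives the bonds that have to change. N9-C3 forms, which hands the formyl group to the amine nitrogen. N5-C3 breaks, and C6-N9 breaks, which separates the two fragments. C6-N5 rises to a double bond in the product that keeps the hydroxyl group. The four reacting atoms N9, C6, N5 and C3 make a ring of four atoms at the transition state, and every one of them takes part in two of the changing bonds.

The drawn structures leave several matters open. How high is the barrier for such an exchange within a four-membered arrangement? Where on the path does the transition state lie? How far have the bonds to the formyl carbon come at that point? Does the path pass through any resting place between reactant and products?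

Two conventions are needed for what comes next. For the energies, what follows is electronic energy at B3LYP-D3(BJ)/def2-SVP in the gas phase wherever nothing else is named, with each barrier counted from the minimum at the reactant end of the path. For the bonding, bond orders are Wiberg bond orders in the IAO basis and charges are IAO charges.

The place to begin looking is the gap between N9 and C3, set against the two bonds that are still intact as drawn. In the computed path, at 1% of the stretch of the path in which the bonds change the electronic energy at B3LYP-D3(BJ)/def2-SVP in the gas phase is 12.8 kcal/mol above the minimum at the reactant end of the path, with N9-C3 at 2.42 Å (bond order 0.05), N5-C3 at 1.41 Å (1.09), C6-N9 at 1.45 Å (1.02).

The next thing to watch is the saddle point itself, where all three distances can be read side by side. As for its position, the transition state lies at 66% of the stretch of the path in which the bonds change. The geometry there is a matter of three lengths within the ring: at 66% of the stretch of the path in which the bonds change the electronic energy at B3LYP-D3(BJ)/def2-SVP in the gas phase is 55.0 kcal/mol above the minimum at the reactant end of the path, with N9-C3 at 1.57 Å (bond order 0.80), N5-C3 at 1.89 Å (0.44), C6-N9 at 1.89 Å (0.49). As for the formyl carbon and its nitrogen partners, the calculation finds that N5-C3 and N9-C3 are about equally far along at the transition state. Taking all bond changes as the yardstick, judged by how far the bond changes have come, the transition state is central. On the question of a resting place, the path has a single stage.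

The height of this saddle point is a 55.0 kcal/mol barrier in electronic energy above the minimum at the reactant end of the path at B3LYP-D3(BJ)/def2-SVP in the gas phase. Re-evaluating the energy on the same geometries yields a 55.1 kcal/mol barrier in electronic energy above the minimum at the reactant end of the path at ωB97M-V/def2-TZVP//B3LYP-D3(BJ)/def2-SVP in the gas phase.

What remains is the product side, where the quantities of interest are the separation of C3 from N5, the separation of C6 from N9, and the state of the amide bond in the newly made formamide. Close to the end of the bond-changing stretch, at 97% of the stretch of the path in which the bonds change the electronic energy at B3LYP-D3(BJ)/def2-SVP in the gas phase is 24.1 kcal/mol above the minimum at the reactant end of the path, with N9-C3 at 1.39 Å (bond order 1.15), N5-C3 at 2.32 Å (0.05), C6-N9 at 2.40 Å (0.03).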